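I start with what is drawn. In `C/[CH:7]=[NH+:3]\[CH-:9]N`, C7 carries a methyl group and one hydrogen, and it is double-bonded to N3. N3 bears a hydrogen and the positive charge. C9 bears a hydrogen, an amino group and the negative charge. The other molecule is `[H][H]`, two hydrogens and nothing else. The product is `C[CH2:7][NH:3][CH2:9]N`, with Ha on C9 and Hb on C7.

So I can write down the change. C9-Ha forms. C7-Hb forms. Ha-Hb breaks. C7-N3 drops to a single bond. That makes two bonds formed and one broken in this step. At the saddle point the reacting atoms form a ring of five atoms: C7, N3, C9, Ha and Hb.

Now I fix the geometry. The saddle point and the minima on both sides were optimised at B3LYP-D3(BJ)/def2-SVP, in the gas phase. Every other level is a single point on those geometries.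

What is open? How high is the barrier at the geometry's own level? How high is it at each of the other levels? And how large is each shift?

What follows is electronic energy at B3LYP-D3(BJ)/def2-SVP in the gas phase wherever nothing else is named, with each barrier counted from the separated molecules. I begin at the geometry's own level, where the calculation finds a 10.4 kcal/mol barrier in electronic energy above the separated molecules at B3LYP-D3(BJ)/def2-SVP in the gas phase. I go on level by level. The first single point yields a 13.6 kcal/mol barrier in electronic energy above the separated molecules at B3LYP/def2-SVP//B3LYP-D3(BJ)/def2-SVP in the gas phase. The next level has another functional and another basis set. That single point arrives at a 14.6 kcal/mol barrier in electronic energy above the separated molecules at M06-2X/def2-TZVP//B3LYP-D3(BJ)/def2-SVP in the gas phase. The remaining level keeps that basis set under another functional. There I get a 12.5 kcal/mol barrier in electronic energy above the separated molecules at ωB97M-V/def2-TZVP//B3LYP-D3(BJ)/def2-SVP in the gas phase.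

Now I take the shifts, in the same order. The dispersion term comes first. At B3LYP-D3(BJ)/def2-SVP, in electronic energy, the D3(BJ) dispersion term lowers the barrier, counted from the separated molecules, by 3.2 kcal/mol. Then the level with the new basis set. In electronic energy in the gas phase, the change from B3LYP-D3(BJ)/def2-SVP to M06-2X/def2-TZVP//B3LYP-D3(BJ)/def2-SVP raises the barrier, counted from the separated molecules, by 4.2 kcal/mol. I finish with the remaining level. In electronic energy in the gas phase, the change from B3LYP-D3(BJ)/def2-SVP to ωB97M-V/def2-TZVP//B3LYP-D3(BJ)/def2-SVP raises the barrier, counted from the separated molecules, by 2.1 kcal/mol.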